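Question: what barrier does the step `CS[C:7](=[S:4])[O:3][c:2]1ccccc1C(=O)C(F)(F)F>>CS[C:7]([S:4][c:2]1ccccc1C(=O)C(F)(F)F)=[O:3]` have, how far does that barrier depend on the kind of calculation, and where does it stand among the steps of its class?

C2 is a carbon of a six-membered benzene ring, and the ring carbon next to it carries a trifluoroacetyl group, a ketone carbonyl whose other substituent is a trifluoromethyl group. O3 stands on C2 and links that ring to C7. The reactant is a dithiocarbonate: C7 carries three heteroatoms, namely O3, S4 and the sulfur of a methylthio group. S4 is the thiocarbonyl sulfur, double-bonded to C7 and bonded to nothing else.

As drawn, from left to right, this step is a 1,3 shift of an aryl group from oxygen to sulfur in O-aryl thiono compounds.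

One molecule enters the step, and the product is an isomer of it. The terminal sulfur S4 reaches the ring carbon that carries O3, and C2-S4 forms as a new bond. C2-O3 breaks in the same step, which leaves the ring carbon C2 with sulfur where it had oxygen. At the central carbon, O3-C7 rises to a double bond, and C7-S4 drops to a single bond. In the product, S4 is a thioether-type sulfur bridging C2 and C7, O3 is a carbonyl oxygen bonded to C7 alone, and C7 bears one oxygen and two sulfurs.

Barriers from the reactant at its lowest located minimum, in electronic energy, in the gas phase, on geometries optimised at B3LYP-D3(BJ)/def2-SVP.

This step's barrier is 36.7 kcal/mol at B3LYP-D3(BJ)/def2-SVP and 34.0 kcal/mol at B3LYP-D3(BJ)/def2-TZVP: it moves by -2.7 kcal/mol.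

The moves of 253 steps computed alike in its class have the median -2.3 kcal/mol; eight of ten of those steps lie between -2.5 kcal/mol and -1.9 kcal/mol: this step lies under the lower end of that span.

For a next step of this class computed alike, add the class's median to its barrier at B3LYP-D3(BJ)/def2-SVP and allow 0.4 kcal/mol either way for the barrier at B3LYP-D3(BJ)/def2-TZVP: eight of ten or more of the counted steps lay inside.

Taken as it is, this step's barrier at B3LYP-D3(BJ)/def2-SVP misses the one at B3LYP-D3(BJ)/def2-TZVP by 2.7 kcal/mol; with the median added it reads 34.4 kcal/mol and misses by 0.4 kcal/mol: within the allowance; that allowance is the span's longer side from the median: a step can lie beyond the end nearer the median and within the allowance.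

The 253 steps counted include this step.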